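`O=[C:3]1[CH2:8][CH:1]1O`

Four atoms make up the ring in which the bonds change at the saddle point, C1, C3, C8 and H8, in this step: `O=[C:3]1[CH2:8][CH:1]1O>>O=[C:3]=[CH:8][CH2:1]O`.

The bonds that change in this step: a carbon-hydrogen bond forms, a carbon-carbon bond breaks, a carbon-hydrogen bond breaks and a carbon-carbon single bond becomes a double bond; the members of its class, steps that start from one molecule, drawn from two public data sets and recomputed here, share this pattern. In the steps of one class the same bonds change and the same ones share an atom; the members have at most 10 non-hydrogen atoms.

Notes on the drawing. The reactant is a cyclopropanone with a hydroxyl group on the ring, a neutral molecule with no formal charge on any atom. C1, C3 and C8 are its three ring carbons. C3 is the carbonyl carbon, with its oxygen attached by a double bond. C1 bears the hydroxyl group and one hydrogen. C8 is the ring methylene, bearing H8 and a second hydrogen. Both oxygens stand outside the four-atom ring of the saddle point. Each of the three carbons takes part in two of the four changing bonds. C1-C3 breaks, and that opens the three-membered ring. C8-H8 breaks and C1-H8 forms, which gives H8 a new carbon partner, the ring neighbour of C8. C8-C3 rises to a double bond. The product is an open-chain ketene: C3 now bears double bonds to its oxygen and to C8, C8 bears one hydrogen, and C1 has become a methylene carrying the hydroxyl group.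

Measured from the minimum at the reactant end of the path, the two barriers share one level, B3LYP-D3(BJ)/def2-SVP in the gas phase, which also gave geometries and harmonic frequencies; in this class one molecule passes through the saddle point. At absolute zero the vibrations still hold energy, the zero-point energy; its change up to the saddle point corrects the electronic barrier. For this step the calculation gives 51.1 kcal/mol in electronic energy and 48.8 kcal/mol with zero-point energy: its correction is -2.3 kcal/mol. 270 steps of the class are counted: their median correction is -3.7 kcal/mol, and four of five run from -5.7 kcal/mol to -2.9 kcal/mol; this step's correction lies over that range. Taking 3.7 kcal/mol off the electronic barrier of each of these steps gave the one with zero-point energy to within 2.0 kcal/mol in at least four cases in five: the margin to keep. 51.1 kcal/mol less 3.7 kcal/mol leaves 47.4 kcal/mol; computed: 48.8 kcal/mol; the gap, 1.4 kcal/mol, lies inside the margin; the margin is the longer of that range's two sides from the median, so a step beyond the end nearer the median can still lie inside it.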